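How high is the barrier of this step, and what does its transition state look like? The forecaster saw the structures and the bonds that change, and it saw no number from the calculation. The reaction as drawn is `COC[CH2:9][OH:5].C/[N:1]=[CH:3]/C1OCCO1>>COC[CH:9]=[O:5].C[NH:1][CH2:3]C1OCCO1`. The step drawn here, read from left to right, is an uncatalysed transfer of two hydrogens from an alcohol to an imine. Partner A is `COC[CH2:9][OH:5]`, which bears O5, H9, H5 and C9, and partner B is `C/[N:1]=[CH:3]/C1OCCO1`, which bears N1 and C3.

In partner A, C9 bears H9 and O5, and O5 bears H5. In partner B, N1 is doubly bonded to C3. Two bonds form, H9-C3 and H5-N1. Two bonds break, H9-C9 and O5-H5. C9-O5 rises to a double bond and C3-N1 drops to a single bond.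

The forecaster pictured H9 moving to C3 as a hydride and H5 moving to N1 as a proton. It reasoned that nothing would activate either partner, so charge separation at the transition state should be large. From that charge separation it expected a barrier in the range it assumed for hydride transfers between neutral partners. The forecaster thought the two hydrogen moves would roughly cancel in energy, and it concluded that the transition state should be central. It expected H9-C9 to be stretched at the transition state. It pictured H5 partway across to N1, and it expected H5 to start close to N1 in the complex.

Now the calculation. For the energies, energies are given in electronic energy at ωB97M-V/def2-TZVP//B3LYP-D3(BJ)/def2-SVP in the gas phase and a barrier is counted from the complex of the two partners, unless something else is named. The transition state has a single imaginary frequency of 1159i cm-1. The calculation gives a barrier of 36.8 kcal/mol in electronic energy above the complex of the two partners at ωB97M-V/def2-TZVP//B3LYP-D3(BJ)/def2-SVP in the gas phase. The blind forecast of 38.0 kcal/mol for the barrier in electronic energy above the complex of the two partners at ωB97M-V/def2-TZVP//B3LYP-D3(BJ)/def2-SVP in the gas phase was 1.2 kcal/mol too high, which counts as a hit.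

Across the whole step there is a reaction energy of -2.0 kcal/mol in electronic energy between the minima at the two ends of the path at ωB97M-V/def2-TZVP//B3LYP-D3(BJ)/def2-SVP in the gas phase. The cost of reshaping the two molecules comes next. The electronic distortion energy of partner A at B3LYP-D3(BJ)/def2-SVP in the gas phase, 59.2 kcal/mol, is larger than that of partner B, 10.3 kcal/mol. Against that cost stands an electronic interaction energy of -50.0 kcal/mol between the two distorted partners at the transition state at B3LYP-D3(BJ)/def2-SVP in the gas phase. The frontier orbitals of the two partners give a further pair of numbers. The gap from the HOMO of partner A to the LUMO of partner B at B3LYP-D3(BJ)/def2-SVP, 6.4 eV, is smaller than the gap from the HOMO of partner B to the LUMO of partner A at B3LYP-D3(BJ)/def2-SVP, 8.0 eV.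

Then the geometry. The bond that H9 leaves starts from H9-C9 at 1.11 Å at the reactant end of the path and reaches H9-C9 at 1.27 Å at the transition state. The forecast of 1.40 Å for H9-C9 was 0.13 Å too long. For the bond that takes up H5, the optimised structure has H5-N1 at 1.17 Å. The forecast of 1.25 Å for H5-N1 was 0.08 Å too long, which counts as a hit. The other two bonds stand at H9-C3 at 1.51 Å and O5-H5 at 1.31 Å. In the motion across the saddle point, O5-H5 makes up 36% of the stretching of the four forming and breaking bonds in the imaginary mode, and H5-N1 makes up 23% of the stretching of the four forming and breaking bonds in the imaginary mode.

The last question is where the saddle point lies on the path. Here by bond order is meant the Wiberg bond order in the IAO basis, by charge the IAO charge, at B3LYP-D3(BJ)/def2-SVP. The bond order of H9-C3 at the transition state, 0.33, is smaller than that of H5-N1, 0.56. The bond order of O5-H5 at the transition state, 0.33, is smaller than that of H9-C9, 0.58. On the side of H9, H9-C3 stands at 36% of its change in bond order at the transition state, and H9-C9 stands at 38% of its change in bond order. On the side of H5, H5-N1 stands at 57% of its change in bond order, and O5-H5 stands at 57% of its change in bond order. The four forming and breaking bonds have made 47% of their change in bond order on average. The blind forecast that the transition state would be central holds: the saddle point is central.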